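All right, look at the bonds in `COC(=O)c1ccc([CH2:9][C:2](=[O:6])[N-:7][O:5][C:1](C)=O)cc1>>COC(=O)c1ccc([CH2:9][N:7]=[C:2]=[O:6])cc1.C[C:1](=O)[O-:5]`: C9-N7 forms, C9-C2 breaks and N7-O5 breaks. Now read the two sides slowly. On the left, C9, the methylene carbon with the benzene ring and its ester group, is bonded to C2, and the formal negative charge sits on N7. On the right, C9 is bonded to N7, C2 stands between N7 and O6, and the formal negative charge sits on O5, which has gone off with C1. The step drawn here, read from left to right, is a Lossen rearrangement of an O-acyl hydroxamate anion to an isocyanate and a carboxylate ion.

How high is the barrier? And when somebody quotes you a barrier, which kind of energy is it, and where does the count begin? Those are our questions for today. Before any number, fix the terms: what follows is electronic energy at ωB97M-V/def2-TZVP on geometries from B3LYP-D3(BJ)/ma-def2-SVP (with p functions on hydrogen) in a conductor-like polarizable continuum model of water wherever nothing else is named, with each barrier counted from the reactant at its lowest located minimum; the geometries were optimised in that medium too. Start with the bare electronic energy, where the calculation gives a barrier of 31.3 kcal/mol in electronic energy above the reactant at its lowest located minimum at ωB97M-V/def2-TZVP//B3LYP-D3(BJ)/ma-def2-SVP (with p functions on hydrogen) in a conductor-like polarizable continuum model of water.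

Now go from one kind of energy to the next. Zero-point energy is the vibrational energy that every molecule keeps even at absolute zero. What becomes of the barrier once you include it? You arrive at a barrier of 28.3 kcal/mol in electronic energy with zero-point energy above the reactant at its lowest located minimum at ωB97M-V/def2-TZVP//B3LYP-D3(BJ)/ma-def2-SVP (with p functions on hydrogen) in a conductor-like polarizable continuum model of water. And enthalpy? Here you have a barrier of 28.9 kcal/mol in enthalpy above the reactant at its lowest located minimum at ωB97M-V/def2-TZVP//B3LYP-D3(BJ)/ma-def2-SVP (with p functions on hydrogen) in a conductor-like polarizable continuum model of water. Next comes free energy. You get a barrier of 27.4 kcal/mol in free energy (harmonic, 1 atm) above the reactant at its lowest located minimum at ωB97M-V/def2-TZVP//B3LYP-D3(BJ)/ma-def2-SVP (with p functions on hydrogen) in a conductor-like polarizable continuum model of water, and for the other standard state you get a barrier of 27.4 kcal/mol in free energy (harmonic, 1 M) above the reactant at its lowest located minimum at ωB97M-V/def2-TZVP//B3LYP-D3(BJ)/ma-def2-SVP (with p functions on hydrogen) in a conductor-like polarizable continuum model of water. What if you treat the low modes differently? That treatment brings a barrier of 27.7 kcal/mol in free energy (low modes after Grimme, 1 atm) above the reactant at its lowest located minimum at ωB97M-V/def2-TZVP//B3LYP-D3(BJ)/ma-def2-SVP (with p functions on hydrogen) in a conductor-like polarizable continuum model of water, and the change of standard state brings a barrier of 27.7 kcal/mol in free energy (low modes after Grimme, 1 M) above the reactant at its lowest located minimum at ωB97M-V/def2-TZVP//B3LYP-D3(BJ)/ma-def2-SVP (with p functions on hydrogen) in a conductor-like polarizable continuum model of water.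

That covers the kinds of energy, so turn to the starting point of the count. Every barrier so far counts from the reactant at its lowest located minimum. The path has a reactant end too, with a minimum of its own. Counted from there, the same saddle point comes out at a barrier of 30.9 kcal/mol in electronic energy above the minimum at the reactant end of the path at ωB97M-V/def2-TZVP//B3LYP-D3(BJ)/ma-def2-SVP (with p functions on hydrogen) in a conductor-like polarizable continuum model of water.

Where does the step lead? The path ends with a reaction energy of -31.7 kcal/mol in electronic energy between the minima at the two ends of the path at B3LYP-D3(BJ)/ma-def2-SVP (with p functions on hydrogen) in a conductor-like polarizable continuum model of water. The step has a reaction energy of -27.0 kcal/mol in electronic energy between the minima at the two ends of the path at ωB97M-V/def2-TZVP//B3LYP-D3(BJ)/ma-def2-SVP (with p functions on hydrogen) in a conductor-like polarizable continuum model of water.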